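In the reactant `CC(C)C[C:1]1=[CH:7][CH:5]=[CH:8][S:4][C:2]1(C)C`, two methyl groups sit on C2, the ring carbon bonded to S4, and an isobutyl group sits on the neighbouring ring carbon C1. The product is drawn as `CC(C)C[C:1](/[CH:7]=[CH:5]\[CH:8]=[S:4])=[C:2](C)C`. As drawn, from left to right, this step is a six-electron ring opening of a 2H-thiopyran, in which the bond from sulfur to the saturated ring carbon breaks, to an open-chain thiocarbonyl compound with a cis middle double bond. The ring of the reactant has six atoms, S4, C2, C1, C7, C5 and C8 in that sequence, with double bonds drawn at C1-C7 and C5-C8. C7, C5 and C8 each bear one hydrogen, whereas C2 and C1 bear none. The sulfur atom S4 carries nothing beyond its two ring bonds, one to C8 and one to C2. S4-C2 breaks; S4 then has C8 as its one neighbour, and C2 bears its two methyl groups and C1. C2-C1 rises to a double bond, C7-C5 rises to a double bond and S4-C8 rises to a double bond, whereas C1-C7 and C5-C8 each drop to a single bond.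

In the steps of this class one molecule passes through the saddle point; either barrier is a height above the reactant at its lowest located minimum; energies, harmonic frequencies and geometries are from B3LYP-D3(BJ)/def2-SVP, the gas ideal, 1 atm, 298.15 K. To the electronic barrier are added the changes in zero-point energy and thermal enthalpy and the entropy term, which is minus the temperature times the change in entropy. This step has an electronic barrier of 22.8 kcal/mol; in free energy it stands at 20.9 kcal/mol: a correction of -1.9 kcal/mol. One molecule keeps its translation and nearly all its rotation: the entropy term alone comes to -0.5 kcal/mol. Over 290 counted steps of the class: a median correction of -1.6 kcal/mol, -2.0 kcal/mol to -1.2 kcal/mol for four in five; this step's correction lies inside that range. Taking 1.6 kcal/mol off the electronic barrier of each of these steps gave the one in free energy to within 0.4 kcal/mol in at least four cases in five: the margin to keep. For this step the median correction gives 21.2 kcal/mol, the computed barrier 20.9 kcal/mol: a gap of 0.3 kcal/mol, inside the margin. B3LYP-D3(BJ)/def2-SVP puts this step's electronic barrier too low: on the same geometries ωB97M-V/def2-TZVP gives 31.5 kcal/mol.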